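The bonds at stake stand in `CC[N+:7](=[CH2:3])[O-:8].C[C:1](C(F)(F)F)=[CH2:4]>>CC[N:7]1[CH2:3][CH2:4][C@@:1](C)(C(F)(F)F)[O:8]1`: C3-C4 forms, O8-C1 forms, C3-N7 drops to a single bond, and C4-C1 drops to a single bond. As drawn, from left to right, this step is a 1,3-dipolar cycloaddition of a nitrone to an alkene. The molecule on the left, `[CH2:3]=[N+:7]([O-:8])CC`, is the nitrone. Its nitrogen N7 is formally positive and carries an ethyl group, a double bond to the methylene carbon C3 and a single bond to O8, which bears the formal negative charge. The molecule on the right, `[CH2:4]=[C:1](C)C(F)(F)F`, is the alkene. Its double bond joins the methylene carbon C4 to C1, and C1 carries a methyl group and a trifluoromethyl group. The product, `CC[N:7]1[CH2:3][CH2:4][C@@:1](C)(C(F)(F)F)[O:8]1`, has no formal charges and contains a saturated ring of five atoms, running N7, C3, C4, C1, O8 and back to N7. In this ring C3 and C4 are adjacent methylene groups, and N7 carries the ethyl group. C1 carries four different substituents, namely the methyl group, the trifluoromethyl group, C4 and O8, and the drawing gives this centre a defined configuration. The geometries come from B3LYP-D3(BJ)/def2-SVP and stay the same at both levels; the energies are electronic, in the gas phase; by reaction energy is meant the difference between the separate, relaxed molecules of the two sides. For this step the calculation gives a reaction energy of -33.9 kcal/mol at B3LYP-D3(BJ)/def2-SVP and of -36.9 kcal/mol at ωB97M-V/def2-TZVP; that is a shift of -3.0 kcal/mol. Over 482 counted steps of this class, the shift has its median at -3.8 kcal/mol; -6.0 kcal/mol to -2.4 kcal/mol holds eight of ten; this step is among those counted and lies inside that span. For a further step in this class, take 3.8 kcal/mol off the value at B3LYP-D3(BJ)/def2-SVP, and the result estimates that step's reaction energy at ωB97M-V/def2-TZVP; 2.2 kcal/mol is the margin, that span's farthest reach from its median; what the margin covers is the shift's spread among the counted steps, not the error of either level. This step by the rule: -33.9 kcal/mol less 3.8 kcal/mol comes to -37.7 kcal/mol, where ωB97M-V/def2-TZVP gives -36.9 kcal/mol, a gap of 0.8 kcal/mol, inside the margin.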